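Student: What happens in this rearrangement, and how high is its barrier at each of the levels used?

Tutor: Start with what is drawn. The reactant is `[H]/[N:9]=[CH:5]/[C:2](C)=[C:1]=[N:3][CH2:4]C`. C1 is the middle carbon of a cumulated unit, double-bonded to C2 on one side and to N3 on the other. N3 carries an ethyl group whose inner carbon is C4, and C4 holds a methyl group and the hydrogen H4. C2 bears a methyl group and the carbon C5, which is double-bonded to N9, a nitrogen with one hydrogen of its own.

The product is `C/[C:2]([C:1]1=[N:3][CH:4]1C)=[CH:5]/[NH2:9]`. Read the two drawings side by side. C4-H4 breaks and N9-H4 forms, so the hydrogen passes from the ethyl carbon to the imine nitrogen, which ends as an amino group. C4-C1 forms, and with N3 joined to both carbons a three-membered ring closes in the product. C5-N9 drops to a single bond, C2-C5 rises to a double bond, and C2-C1 drops to a single bond. At the saddle point six of the seven named atoms form a ring, and one of the changing bonds lies outside it.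

The geometries were optimised at B3LYP-D3(BJ)/def2-SVP; the other two levels are single points on those structures. How high is the barrier at each level? What does each give for the reaction energy? By how much does each of the two set the barrier apart from the geometry's own level?

A convention comes before any energy: barriers are counted from the minimum at the reactant end of the path; unless something else is named they are given in electronic energy, in the gas phase, at B3LYP-D3(BJ)/def2-SVP.

For the hydrogen transfer and ring closure, the barrier in electronic energy above the minimum at the reactant end of the path in the gas phase, always with the saddle point and the minima on both sides as optimised at B3LYP-D3(BJ)/def2-SVP, comes to 45.6 kcal/mol at B3LYP-D3(BJ)/def2-SVP, 45.9 kcal/mol at M06-2X/def2-TZVP and 46.2 kcal/mol at ωB97M-V/def2-TZVP.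

Now the reaction energies. The geometry's own level yields a reaction energy in electronic energy between the minima at the two ends of the path at B3LYP-D3(BJ)/def2-SVP in the gas phase that comes to 5.3 kcal/mol. Next stands a reaction energy in electronic energy between the minima at the two ends of the path at M06-2X/def2-TZVP//B3LYP-D3(BJ)/def2-SVP in the gas phase that comes to 2.7 kcal/mol. The third value is a reaction energy in electronic energy between the minima at the two ends of the path at ωB97M-V/def2-TZVP//B3LYP-D3(BJ)/def2-SVP in the gas phase that comes to 4.0 kcal/mol.

Then the shifts, in the same order of levels. Set against B3LYP-D3(BJ)/def2-SVP, M06-2X/def2-TZVP//B3LYP-D3(BJ)/def2-SVP moves the barrier, counted from the minimum at the reactant end of the path, by 0.3 kcal/mol, which counts as about the same, both in electronic energy in the gas phase. Set against B3LYP-D3(BJ)/def2-SVP, ωB97M-V/def2-TZVP//B3LYP-D3(BJ)/def2-SVP moves the barrier, counted from the minimum at the reactant end of the path, by 0.7 kcal/mol, which counts as about the same, both in electronic energy in the gas phase.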